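What is the barrier of the step `C=[C:2]1[C:6](=O)[NH:5][CH2:4]1>>C=[C:2]=[CH2:4].O=[C:6]=[NH:5]` by two kinds of calculation, and where does this step stand among its like?

Start with the bonds: C6-C2 and C4-N5 break, while C4-C2 rises to a double bond and N5-C6 rises to a double bond. A class means here the same pattern of bonds that form, break or change their order, between the same elements; its members are steps of two public data sets, computed anew.

Now look at the reactant, `C=[C:2]1[CH2:4][NH:5][C:6]1=O`. It is a four-membered lactam, and its ring runs from C2 to C6, on to N5, on to C4 and back to C2. C6 is the carbonyl carbon: it bears the doubly bonded oxygen and is joined to N5, the ring nitrogen. N5 bears one hydrogen. C4 is the ring methylene group, with two hydrogens, and it stands between N5 and C2. C2 bears no hydrogen. Besides its two ring bonds it carries an exocyclic double bond to a terminal methylene carbon, which has no label of its own. All of this is neutral, with no formal charge on any atom.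

The two bonds that break share no atom, and neither do the two that gain order. Each of the four labelled atoms stands in two of the changing bonds. Cut the ring across at C6-C2 and C4-N5, and two pairs of atoms remain: C2 with C4, and C6 with N5. At the saddle point, the reacting atoms form a ring of four atoms.

One molecule gives two. The first is allene, `C=[C:2]=[CH2:4]`, where C2 now bears two double bonds, one of them new, to C4. The second is isocyanic acid, `[NH:5]=[C:6]=O`, where C6 now bears a new double bond to N5 beside its double bond to oxygen, and N5 keeps its hydrogen.

Both barriers are electronic energies in the gas phase, counted from the minimum at the reactant end of the path, on geometries from B3LYP-D3(BJ)/def2-SVP. At M06-2X/def2-TZVP this step's barrier is 64.2 kcal/mol, at ωB97M-V/def2-TZVP 64.6 kcal/mol: a move by +0.4 kcal/mol. For that change the class's median is +0.6 kcal/mol over 85 steps computed alike; eight of ten lie between -0.3 kcal/mol and +1.7 kcal/mol; this step lies inside that span. The barrier at M06-2X/def2-TZVP with the class's median added came within 1.1 kcal/mol of the barrier at ωB97M-V/def2-TZVP in eight of ten or more of these steps: allow for as much on a next step of the class. On this step itself 64.2 kcal/mol with the median added gives 64.8 kcal/mol, 0.2 kcal/mol from the 64.6 kcal/mol at ωB97M-V/def2-TZVP: within that allowance; taken as it is, the barrier at M06-2X/def2-TZVP misses that at ωB97M-V/def2-TZVP by 0.4 kcal/mol; this step is one of the 85 steps counted.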